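The ring of atoms in which the bonds change has six members at the saddle point of `[CH2:6]=[CH:4][CH:5]=[CH2:3].CC[C:9](C)=[S:1]>>CC[C@:9]1(C)[CH2:6][CH:4]=[CH:5][CH2:3][S:1]1`, and it runs C6, C4, C5, C3, S1, C9 and back to C6. As drawn, from left to right, this step is a hetero-Diels-Alder reaction of a diene with a thiocarbonyl compound. The diene `[CH2:6]=[CH:4][CH:5]=[CH2:3]` carries its double bonds at C6-C4 and C5-C3, and its partner `CC[C:9](C)=[S:1]` carries a carbon-sulfur double bond, C9-S1, with an ethyl and a methyl group on C9. Two bonds form: C6-C9 joins one end of the diene to the thiocarbonyl carbon, and C3-S1 joins the other end to sulfur. C6-C4, C5-C3 and C9-S1 each drop to a single bond, and C4-C5 rises to a double bond. The product `CC[C@]1(C)CC=CCS1` is a six-membered ring that holds one sulfur atom.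

The saddle point has the exo shape. It and the minima on both sides were optimised at B3LYP-D3(BJ)/def2-SVP in gas phase, and every other level in this discussion is a single point on those structures. How high is the barrier at the geometry's own level? What do the other levels make of the same structures? What reaction energy does each of them give? Energies are given in electronic energy at B3LYP-D3(BJ)/def2-SVP in the gas phase and a barrier is counted from the separated molecules, unless something else is named.

Consider first what each level does to the barrier. The first single point keeps the basis set of the geometry's own level: from B3LYP-D3(BJ)/def2-SVP to B3LYP/def2-SVP//B3LYP-D3(BJ)/def2-SVP the barrier, counted from the separated molecules, rises by 10.1 kcal/mol; both barriers are in electronic energy in the gas phase. The second stays with the functional of the first and takes a new basis set: from B3LYP-D3(BJ)/def2-SVP to B3LYP/6-31G(d)//B3LYP-D3(BJ)/def2-SVP the barrier, counted from the separated molecules, rises by 10.1 kcal/mol (this shift includes the effect of dropping the dispersion correction); both barriers are in electronic energy in the gas phase. The third keeps that basis set and takes a new functional: from B3LYP-D3(BJ)/def2-SVP to M06-2X/6-31G(d)//B3LYP-D3(BJ)/def2-SVP the barrier, counted from the separated molecules, rises by 2.4 kcal/mol; both barriers are in electronic energy in the gas phase. The last two share a third basis set, each with a functional of its own. For the first of this pair, from B3LYP-D3(BJ)/def2-SVP to ωB97X-D/def2-TZVP//B3LYP-D3(BJ)/def2-SVP the barrier, counted from the separated molecules, rises by 8.1 kcal/mol; both barriers are in electronic energy in the gas phase. For the second, from B3LYP-D3(BJ)/def2-SVP to ωB97M-V/def2-TZVP//B3LYP-D3(BJ)/def2-SVP the barrier, counted from the separated molecules, rises by 6.4 kcal/mol; both barriers are in electronic energy in the gas phase.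

The barriers themselves come in the same order. The series starts from a 7.7 kcal/mol barrier at B3LYP-D3(BJ)/def2-SVP in the gas phase, in electronic energy, above the separated molecules. The first single point gives a 17.8 kcal/mol barrier at B3LYP/def2-SVP//B3LYP-D3(BJ)/def2-SVP in the gas phase, in electronic energy, above the separated molecules. The second gives a 17.8 kcal/mol barrier at B3LYP/6-31G(d)//B3LYP-D3(BJ)/def2-SVP in the gas phase, in electronic energy, above the separated molecules. The third yields a 10.1 kcal/mol barrier at M06-2X/6-31G(d)//B3LYP-D3(BJ)/def2-SVP in the gas phase, in electronic energy, above the separated molecules. The pair that shares a basis set begins with a 15.8 kcal/mol barrier at ωB97X-D/def2-TZVP//B3LYP-D3(BJ)/def2-SVP in the gas phase, in electronic energy, above the separated molecules. It ends with a 14.1 kcal/mol barrier at ωB97M-V/def2-TZVP//B3LYP-D3(BJ)/def2-SVP in the gas phase, in electronic energy, above the separated molecules.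

Now the energy of the whole step, from the diene and its partner to the ring. The geometry's own level assigns a -37.5 kcal/mol reaction energy at B3LYP-D3(BJ)/def2-SVP in the gas phase, in electronic energy, between the separate, relaxed molecules of the two sides. The first single point assigns a -27.8 kcal/mol reaction energy at B3LYP/def2-SVP//B3LYP-D3(BJ)/def2-SVP in the gas phase, in electronic energy, between the separate, relaxed molecules of the two sides. Its successor assigns a -26.9 kcal/mol reaction energy at B3LYP/6-31G(d)//B3LYP-D3(BJ)/def2-SVP in the gas phase, in electronic energy, between the separate, relaxed molecules of the two sides. The third in the series comes to a -42.9 kcal/mol reaction energy at M06-2X/6-31G(d)//B3LYP-D3(BJ)/def2-SVP in the gas phase, in electronic energy, between the separate, relaxed molecules of the two sides. The fourth comes to a -37.9 kcal/mol reaction energy at ωB97X-D/def2-TZVP//B3LYP-D3(BJ)/def2-SVP in the gas phase, in electronic energy, between the separate, relaxed molecules of the two sides. The series closes with a -39.8 kcal/mol reaction energy at ωB97M-V/def2-TZVP//B3LYP-D3(BJ)/def2-SVP in the gas phase, in electronic energy, between the separate, relaxed molecules of the two sides.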